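I begin with what the forecaster could see. It saw the two structures, the bonds that change, the level and the medium. It saw no number from the calculation. I work from the same drawing.

The step as drawn is `C=C[C:8](C(=O)OC)=[N+:3]=[N-:1].CS[C:2]#[C:5]C>>C=C[C@@:8]1(C(=O)OC)[N:3]=[N:1][C:2](SC)=[C:5]1C`. As drawn, from left to right, this step is a 1,3-dipolar cycloaddition of a diazo compound to an alkyne. Partner A is `C=C[C:8](=[N+:3]=[N-:1])C(=O)OC`, which bears N1, N3 and C8, and partner B is `C[C:5]#[C:2]SC`, which bears C2 and C5.

I read the atoms first. C8 carries the ester group and the vinyl group. N1 is the terminal nitrogen. C2 carries the sulfur with its methyl group. C5 carries a methyl group. Two bonds must form: C8-C5 and N1-C2. C8-N3 drops to a single bond, and C5-C2 drops from a triple to a double bond. The drawn product has a ring of five atoms: C8, N3, N1, C2 and C5.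

Now the forecaster's reasoning. The forecaster reasoned that the ester and vinyl groups would leave C8 electron-poor and stabilised. It reasoned that such a dipole would be less reactive than a simple diazo compound, and that the barrier should be pushed upward. The forecaster reasoned that the sulfur lone pair would feed electron density toward C5. It expected C5 to be the nucleophilic end and C2 the electrophilic end. It reasoned that this polarization would give an asynchronous transition state. The forecaster expected C8-C5 to be considerably more advanced than N1-C2. It thought the carbon-carbon interaction would carry the main charge transfer. So it expected a short C8-C5 and a long N1-C2 at the transition state. The forecaster guessed a figure for the barrier above the complex from these two partners. It expected substantial charge transfer while the forming bonds were still long, and it judged that the transition state would be central.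

Now I turn to the calculation. I start at the saddle point. It has a single imaginary frequency of 423i cm-1. The path runs in one stage. Of the stretching of the two forming bonds in the imaginary mode, C8-C5 makes up 55%.

I check the carbon-carbon contact next. The optimised structure has C8-C5 at 2.28 Å at the transition state. The forecast of 2.20 Å for C8-C5 is 0.08 Å shorter than the calculated value and counts as a hit.

Then the nitrogen-carbon contact. The same structure has N1-C2 at 2.16 Å. The forecast of 2.70 Å for N1-C2 is 0.54 Å longer than the calculated value.

I want the far end of these bonds too. The path finishes with C8-C5 at 1.53 Å at the product end of the path and N1-C2 at 1.44 Å.

How far along is the saddle point? Lengths give me one view, and bond orders give me another. By bond order is meant the Wiberg bond order in the IAO basis, by charge the IAO charge, at B3LYP-D3(BJ)/def2-SVP. The calculation has a bond order of 0.28 for C8-C5 at the transition state and a bond order of 0.32 for N1-C2. The old bonds of the partners come next. Here I note a bond order of 1.19 for C8-N3, a bond order of 2.35 for C5-C2 and a bond order of 2.29 for N3-N1. Along the path C8-C5 and N1-C2 change together. At the transition state, N1-C2 and C8-C5 are about equally far along. The blind forecast that C8-C5 would be considerably more advanced than N1-C2 does not hold. On average the two forming bonds stand at 29% of their change in bond order at the transition state. The blind forecast that the transition state would be central does not hold: this is an early transition state.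

Now I go to the energies. Here the level is ωB97M-V/def2-TZVP//B3LYP-D3(BJ)/def2-SVP in the gas phase, energies are told in electronic energy and a barrier is measured from the complex of the two partners, save where something else is named. I take the cost of bending the partners into their saddle-point shapes. The electronic distortion energy of partner A at B3LYP-D3(BJ)/def2-SVP in the gas phase, 21.4 kcal/mol, is larger than that of partner B, 13.1 kcal/mol. Against that cost stands an electronic interaction energy of -19.4 kcal/mol between the two distorted partners at the transition state at B3LYP-D3(BJ)/def2-SVP in the gas phase. The 21.4 kcal/mol of electronic energy to distort partner A, the 13.1 kcal/mol of electronic energy to distort partner B and the electronic interaction energy of -19.4 kcal/mol between them add up to the barrier of 15.1 kcal/mol in electronic energy above the separated molecules at B3LYP-D3(BJ)/def2-SVP in the gas phase.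

The step as a whole comes with a reaction energy of -32.8 kcal/mol in electronic energy between the minima at the two ends of the path at ωB97M-V/def2-TZVP//B3LYP-D3(BJ)/def2-SVP in the gas phase.

One height remains. Here it is: a barrier of 26.4 kcal/mol in electronic energy above the complex of the two partners at ωB97M-V/def2-TZVP//B3LYP-D3(BJ)/def2-SVP in the gas phase. The blind forecast of 21.0 kcal/mol for the barrier in electronic energy above the complex of the two partners at ωB97M-V/def2-TZVP//B3LYP-D3(BJ)/def2-SVP in the gas phase lies 5.4 kcal/mol under the calculated value.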